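When `O=[C:1]=[C:4](Cl)Cl` meets `[CH:7]#[C:3]C(C)(C)CC#N`, which end of the alkyne ends up bonded to the carbonyl carbon?

Start with what the drawings give. The ketene has a chain of two carbons: C1 carries the oxygen and C4 carries both chlorines. The alkyne also offers two carbons: C7 is the terminal one with its hydrogen, and C3 carries a quaternary carbon with two methyl groups and an arm ending in the cyano group. Closing a ring between the two molecules takes two new carbon-carbon bonds, and there are two ways to pair the ends.

One way takes the unsubstituted carbon to the carbonyl carbon: `O=[C:1]=[C:4](Cl)Cl.CC(C)(CC#N)[C:3]#[CH:7]>>CC(C)(CC#N)[C:3]1=[CH:7][C:1](=O)[C:4]1(Cl)Cl`. Here C1-C7 forms and C4-C3 forms. Going round the ring of the product, the atoms come as C1, C7, C3, C4, and the carbonyl carbon sits beside the ring carbon that keeps the hydrogen.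

The other way takes the substituted carbon to the carbonyl carbon: `O=[C:1]=[C:4](Cl)Cl.CC(C)(CC#N)[C:3]#[CH:7]>>CC(C)(CC#N)[C:3]1=[CH:7][C:4](Cl)(Cl)[C:1]1=O`. Here C1-C3 forms and C4-C7 forms. Going round this ring, the atoms come as C1, C3, C7, C4, and the carbon with the two chlorines now sits beside the ring carbon that keeps the hydrogen.

Each product as drawn is a four-membered ring ketone with one double bond in the ring. In both, C4-C1 drops to a single bond and C3-C7 drops from a triple to a double bond. The chlorines stay on C4 throughout, and the side chain with the cyano group has no bond that forms or breaks. The whole contest lies in the pairing of four carbons.

Throughout, by bond order is meant the Wiberg bond order in the IAO basis, at B3LYP-D3(BJ)/def2-SVP. Three things are open. Do the two new bonds grow at an even pace on each path, or does one run on alone? Which path has the smaller barrier, and by how much? And do the two ring products differ in energy?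

Take the unsubstituted carbon to carbonyl carbon path. Its optimised saddle point has C4-C3 at 2.85 Å and C1-C7 at 1.80 Å at the transition state of the unsubstituted carbon to carbonyl carbon path. How far have these two bonds come? C1-C7 stands at 47% of its change in bond order, and C4-C3 stands at 9% of its change in bond order.

The same questions go to the substituted carbon to carbonyl carbon path, with C1 now aimed at C3 and C4 aimed at C7. The saddle point here has C4-C7 at 2.80 Å and C1-C3 at 1.74 Å at the transition state of the substituted carbon to carbonyl carbon path. And how far have these two come? C1-C3 stands at 52% of its change in bond order, and C4-C7 stands at 13% of its change in bond order.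

Now the energy. Both paths start from the same two molecules, and that lets their barriers stand side by side. Unless something else is named, an energy here is an electronic energy at ωB97M-V/def2-TZVP on geometries from B3LYP-D3(BJ)/def2-SVP in the gas phase and a barrier is counted from the separated molecules. Set against each other in the calculation, going from the substituted carbon to carbonyl carbon path to the unsubstituted carbon to carbonyl carbon path lowers the barrier in electronic energy above the separated molecules at ωB97M-V/def2-TZVP//B3LYP-D3(BJ)/def2-SVP in the gas phase by 2.7 kcal/mol, from 17.0 kcal/mol to 14.3 kcal/mol. The unsubstituted carbon to carbonyl carbon path is favoured over the substituted carbon to carbonyl carbon path, of the paths computed.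

What do the two transition states look like beside each other? Does either sit close to its product? The transition state is early in both paths. Within each path, which of the new bonds has come further? C1-C3 is further along than C4-C7 at the transition state of the substituted carbon to carbonyl carbon path, and at the transition state of the unsubstituted carbon to carbonyl carbon path, C4-C3 is less advanced than C1-C7.

Then the products, two ring ketones with the same atoms and a different pairing. Do they differ in energy? The reaction energy in electronic energy between the separate, relaxed molecules of the two sides at ωB97M-V/def2-TZVP//B3LYP-D3(BJ)/def2-SVP in the gas phase on the substituted carbon to carbonyl carbon path, -56.0 kcal/mol, and that on the unsubstituted carbon to carbonyl carbon path, -56.2 kcal/mol, are about the same.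

One more comparison remains, on the barriers themselves. The barrier in electronic energy above the separated molecules at B3LYP-D3(BJ)/def2-SVP in the gas phase on the unsubstituted carbon to carbonyl carbon path, 8.0 kcal/mol, is lower than that on the substituted carbon to carbonyl carbon path, 9.9 kcal/mol.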